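The forecaster thought at once of a shift in which an allyl group wanders from oxygen to carbon through a closed ring of reacting atoms. The starting ether is `CC(C)(C)O/[CH:3]=[CH:7]/[O:2][CH2:8]/[CH:6]=[CH:1]/C`, and the aldehyde that comes out of it is `CC(C)(C)O[C@@H:3]([C@H:1](C)[CH:6]=[CH2:8])[CH:7]=[O:2]`.

What has to change can be read off these two structures. C3-C1 forms and O2-C8 breaks. C7-O2 rises to a double bond, and so does C8-C6. C3-C7 drops to a single bond, and C6-C1 does likewise. The six labelled atoms make up the ring at the transition state, and its shape is a chair.

What do the substituents do? A tert-butoxy group stands on C3 and a methyl group on C1, the two carbons that are to be joined. The forecaster reasoned that the alkoxy group would push electron density toward C3. It reasoned that this should steady the partial charges arising as the carbon-oxygen bond loosens. The methyl group was expected to steady the allyl part in the same way, as oxygen lets go of it.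

What follows for the numbers? The forecaster concluded that both effects should make the breaking bond run on while the forming bond stays long. It expected the barrier to come out below that of the same skeleton without substituents. The forecaster judged that a long forming bond and a clearly stretched breaking bond would balance, so that the saddle point should be central.

How long are the two bonds at the saddle point? The optimised structure, which has a single imaginary frequency of 374i cm-1, shows C3-C1 measuring 2.40 Å at the transition state. On this forming bond, the forecast of 2.32 Å for C3-C1 was 0.08 Å too short, which counts as a hit. For scale, the finished bond appears as C3-C1 measuring 1.55 Å at the product end of the path.

The carbon-oxygen bond comes next. It starts as O2-C8 measuring 1.42 Å at the reactant end of the path, and the saddle point has O2-C8 measuring 2.00 Å at the transition state. The forecast of 1.95 Å for O2-C8 was 0.05 Å too short, which counts as a hit.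

How high is the climb? A word on conventions is needed here: barriers are counted from the reactant at its lowest located minimum; unless something else is named they are given in electronic energy, in the gas phase, at ωB97M-V/def2-TZVP//B3LYP-D3(BJ)/def2-SVP. The calculation finds a 27.9 kcal/mol barrier in electronic energy above the reactant at its lowest located minimum at ωB97M-V/def2-TZVP//B3LYP-D3(BJ)/def2-SVP in the gas phase. As to that height, the blind forecast of 27.5 kcal/mol for the barrier in electronic energy above the reactant at its lowest located minimum at ωB97M-V/def2-TZVP//B3LYP-D3(BJ)/def2-SVP in the gas phase was 0.4 kcal/mol too low, which counts as a hit. The whole step ends with a reaction energy in electronic energy between the separate, relaxed molecules of the two sides at ωB97M-V/def2-TZVP//B3LYP-D3(BJ)/def2-SVP in the gas phase that comes to -18.0 kcal/mol.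

How far have the bonds come at the top? Here too a convention applies: bond orders are Wiberg bond orders in the IAO basis and charges are IAO charges, at B3LYP-D3(BJ)/def2-SVP. The ring carries a C3-C1 bond order of 0.27 at the transition state and an O2-C8 bond order of 0.38. Expressed as progress, C3-C1 has made 28% of its change in bond order, while O2-C8 has made 60% of its change in bond order. The four bonds that only change their order stand close to one another: a C7-O2 bond order of 1.43, a C8-C6 bond order of 1.43 and a C3-C7 bond order of 1.42 are joined by a C6-C1 bond order of 1.49. The motion across the saddle point can be divided between the two bonds as well: of the stretching of the two forming and breaking bonds in the imaginary mode, O2-C8 makes up 62%.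

Where, then, does the saddle point lie on the way from ether to aldehyde? On average the two forming and breaking bonds stand at 44% of their change in bond order at the transition state. Regarding its place on the path, the blind forecast that the transition state would be central holds: the saddle point is central.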